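`COC(OC)[C:8](=[O:4])[SiH3:5]`

Look at C8 in the starting material, `COC(OC)[C:8](=[O:4])[SiH3:5]`: this carbonyl carbon carries the doubly bonded oxygen O4, a silyl group through Si5, with three hydrogens on that silicon, and a dimethoxymethyl group, whose central carbon holds one hydrogen and two methoxy groups. The product, an isomer of it, is `COC(OC)[C:8][O:4][SiH3:5]`. The step drawn here, read from left to right, is a 1,2-shift of silicon from carbon to oxygen in an acylsilane. On the product side Si5-O4 is a new bond, and Si5-C8 is gone: the silicon passes from C8 to O4. C8-O4 drops to a single bond. O4 stands between C8 and Si5 in the product, as the oxygen of a silyloxy group. C8 is bonded to O4 and to the dimethoxymethyl carbon and to nothing else, with no hydrogen and no formal charge drawn on it. The product is a carbene, with C8 as its carbene carbon.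

Reaction energies are differences between the reactant and the product, each at its lowest located minimum; one set of geometries, optimised at B3LYP-D3(BJ)/def2-SVP, serves both levels; all energies are electronic energies in the gas phase. At B3LYP/def2-SVP this step's reaction energy is 37.4 kcal/mol; at B3LYP-D3(BJ)/def2-SVP it is 38.7 kcal/mol, a shift of +1.3 kcal/mol. Among the 105 steps counted for this class, the shift has its median at +1.8 kcal/mol; +0.9 kcal/mol to +2.8 kcal/mol holds eight of ten; among those counted, this step lies inside that span. For a further step in this class, the reaction energy at B3LYP-D3(BJ)/def2-SVP is estimated as the one at B3LYP/def2-SVP plus 1.8 kcal/mol; the margin is 1.0 kcal/mol (how far the span above reaches from its median); such a margin covers the move from one level to the other and says nothing of the error left at the second. On this step: 37.4 kcal/mol plus 1.8 kcal/mol gives 39.2 kcal/mol, where B3LYP-D3(BJ)/def2-SVP gives 38.7 kcal/mol, a gap of 0.5 kcal/mol, inside the margin. This step's reaction energy is better taken from ωB97M-V/def2-TZVP, which on the same geometries gives +31.1 kcal/mol.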